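What could the forecaster see, and what was hidden from it? It saw the drawn structures: `O=[CH:2][NH:1][CH2:7][CH2:5][CH3:3]>>[CH2:3]=[CH2:5].[NH:1]=[CH2:7].O=[CH2:2]`. It saw which bonds change, and it knew what was being asked. It saw no energy, no distance and no bond order from the calculation.

What do the structures alone say? The reactant `[CH3:3][CH2:5][CH2:7][NH:1][CH:2]=O` carries a formyl group on N1 and a propyl chain that runs from C7 through C5 to C3. H3 sits on the terminal carbon C3. In the products the former H3 sits on the formyl carbon C2. C2-H3 forms and C3-H3 breaks. C5-C7 breaks, and N1-C2 breaks as well. C3-C5 rises to a double bond, and C7-N1 rises to a double bond. One molecule becomes three: `C=C`, `C=N` and `C=O`. The six reacting atoms form a ring at the transition state.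

How did the forecast run from there? The forecaster reasoned that every breaking bond is a strong one. It reasoned that the new bonds would repay this cost only once the saddle point is passed. The barrier should therefore be very high, it thought, above that of an ordinary retro-ene step. The forecaster judged the fragmentation to be strongly uphill, so it expected a late transition state with stretched breaking bonds. For the moving hydrogen it expected a roughly symmetric bridge between the two carbons, and it guessed the C2-H3 distance on that assumption. The forecaster thought that C5-C7 would have to stretch a good way before the new double bond of the alkene could pay for its loss.

What has to be known first? Where the atoms stand at the saddle point. The calculation places C2-H3 at 1.24 Å and C3-H3 at 1.71 Å and C5-C7 at 2.48 Å and N1-C2 at 1.52 Å at the transition state. Is the hydrogen bridge symmetric? On that point C2-H3 at the transition state, 1.24 Å, is shorter than C3-H3, 1.71 Å. The bridge is therefore less symmetric than the forecaster expected. For reference, the chain starts with a C5-C7 distance of 1.53 Å at the reactant end of the path and an N1-C2 distance of 1.36 Å.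

Distances alone do not tell how much bonding is left, and a word on definitions is needed here: the charges are IAO charges and the bond orders are of Wiberg's kind, in the IAO basis, at B3LYP-D3(BJ)/def2-SVP. By this count C3-H3 has covered 78% of the way to its product bond order at the transition state, and C5-C7 has covered 77% of the way to its product bond order. The amide link is a separate matter: N1-C2 has covered 36% of the way to its product bond order. What about the sequence? The calculation finds that along the path C3-H3 and C2-H3 change together, and that along the path N1-C2 lags behind C5-C7. Is there a resting point on the way? The answer is that along the path the bonds change in one stage. Averaged over the ring, the four forming and breaking bonds have made 65% of their change in bond order on average at the transition state.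

Which motion carries the system over the top? The saddle point has a single imaginary frequency of 643i cm-1, and within that mode C3-H3 makes up 72% of the stretching of the four forming and breaking bonds in the imaginary mode.

Now the energies, and with them a convention: unless something else is named, an energy here is an electronic energy at ωB97M-V/def2-TZVP on geometries from B3LYP-D3(BJ)/def2-SVP in the gas phase, and a barrier is counted from the minimum at the reactant end of the path. How far apart do the two ends lie? The calculation gives a reaction energy of 67.1 kcal/mol in electronic energy between the minima at the two ends of the path at ωB97M-V/def2-TZVP//B3LYP-D3(BJ)/def2-SVP in the gas phase. How much does the height depend on the functional? The calculation finds that on this one geometry the barrier in electronic energy above the minimum at the reactant end of the path in the gas phase comes to 91.9 kcal/mol at B3LYP-D3(BJ)/def2-SVP, 94.6 kcal/mol at M06-2X/def2-TZVP and 95.8 kcal/mol at ωB97M-V/def2-TZVP.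

The guesses can now be taken one by one. On the position of the saddle point, the blind forecast that the transition state would be late holds: the saddle point is late. On the new bond to hydrogen, the blind forecast of 1.40 Å for C2-H3 at the transition state came out 0.16 Å too long. On the chain bond, the forecast of 2.15 Å for C5-C7 came out 0.33 Å too short. On the height, the blind forecast of 68.0 kcal/mol for the barrier in electronic energy above the minimum at the reactant end of the path at ωB97M-V/def2-TZVP//B3LYP-D3(BJ)/def2-SVP in the gas phase came out 27.8 kcal/mol too low.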